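In `[CH:2]#[N+:1][O-:9].FC(F)(F)/[N:7]=[CH:3]/c1ccccc1>>FC(F)(F)[N:7]1[CH:2]=[N:1][O:9][C@H:3]1c1ccccc1`, which bonds have to be made and broken, and what sits at the atoms that react?

Two bonds have to be made, C2-N7 and O9-C3. What gives way is bond order, in C2-N1 and in N7-C3. As drawn, from left to right, this step is a 1,3-dipolar cycloaddition of a nitrile oxide to an imine.

Take the two molecules in turn. The nitrile oxide `[CH:2]#[N+:1][O-:9]` is a chain of three heavy atoms. C2 carries one hydrogen and a triple bond to N1, N1 carries the formal positive charge, and O9, at the other end of the chain, carries the formal negative charge. That gives two ends for the new bonds: C2 and O9, with N1 between them.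

The imine `FC(F)(F)/[N:7]=[CH:3]/c1ccccc1` supplies the other two reacting atoms, joined by a double bond. N7 carries a trifluoromethyl group, and C3 carries one hydrogen and a phenyl ring.

Now pair the ends. C2 of the nitrile oxide bonds to N7 of the imine, and O9 bonds to C3. In the same step C2-N1 drops to a double bond and N7-C3 drops to a single bond, and the two formal charges are gone from the drawing.

The product `FC(F)(F)[N:7]1[CH:2]=[N:1][O:9][C@H:3]1c1ccccc1` has a new ring of five atoms, closed by C2-N7 and O9-C3. C2 keeps its hydrogen and now links N1 to N7. N7 bears the trifluoromethyl group as a ring atom, and C3 is now a stereocentre, bearing its hydrogen, the phenyl ring, O9 and N7.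

Both barriers are electronic energies in the gas phase, counted from the separated molecules, on geometries from B3LYP-D3(BJ)/def2-SVP. This step's barrier is 15.9 kcal/mol at M06-2X/def2-TZVP and 13.4 kcal/mol at ωB97M-V/def2-TZVP: it moves by -2.5 kcal/mol. That move has a median of -2.6 kcal/mol in its class (50 steps computed alike) and runs from -3.4 kcal/mol to -1.6 kcal/mol in eight of ten: this step lies inside that span. Add the class's median to a barrier at M06-2X/def2-TZVP: in eight of ten or more of these steps the sum lay within 1.0 kcal/mol of the barrier at ωB97M-V/def2-TZVP; on a next step of the class allow for as much. This step's own sum, 13.3 kcal/mol, misses its barrier at ωB97M-V/def2-TZVP by 0.1 kcal/mol: within the allowance; taken as it is, the barrier at M06-2X/def2-TZVP misses that at ωB97M-V/def2-TZVP by 2.5 kcal/mol; this step is itself among the 50 steps counted.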